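Let us put this one on the board. What the forecaster could see was the structures and the bonds that change; what it could not see was any number from the calculation. We write the step as it was given: `c1(ccc(cc1)CN(C(C)C)C[CH2:4][C@H:5]([O:9][C:7](=[O:8])C)c1cc2ccccc2cc1)OC>>c1c(/[CH:5]=[CH:4]\CN(Cc2ccc(OC)cc2)C(C)C)ccc2c1cccc2.[OH:8][C:7](=[O:9])C`. Read left to right, the step is a loss of acetic acid from an acetate.

Let us read the drawing. C5 carries the naphthyl group and the acetate oxygen O9, with C7 as the carbonyl carbon and O8 as its carbonyl oxygen. The neighbouring C4 carries H4, and a methylene links C4 to a nitrogen that also bears an isopropyl group and a methoxybenzyl group. Going across the arrow, O8-H4 forms, C5-O9 breaks and C4-H4 breaks. C4-C5 turns into a double bond, O9-C7 becomes double, and C7-O8 becomes a single bond.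

What would somebody make of this with no computer at hand? The forecaster pictured a thermal syn elimination in one concerted act. It reasoned that the step would have no base or catalyst to help it in the gas phase. It expected cleavage of C5-O9 to run ahead of the proton transfer, with cationic character on C5 and negative charge on the acetate fragment. The naphthyl group and the secondary carbon should stabilise that charge, and they should bring the barrier beneath that of a simple primary acetate. The aminomethyl arm on C4 was thought to work slightly the other way. The forecaster judged that the cis alkene would add a further cost, since the naphthyl group and that arm would have to eclipse. The forecaster then weighed these terms and arrived at one figure for the barrier. It reasoned that the stabilised benzylic centre would allow a late and stretched C5-O9 separation. The forecaster expected only a moderate stretch in C4-H4, because the proton would sit closer to carbon than to O8 once the carbon-oxygen cleavage had advanced.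

Now we turn to the calculation. OrbMol v2 (a neural network potential) gave both geometries and energies. The potential was trained to match ωB97M-V with def2-TZVPD. A small network trained on related steps at the potential's target DFT level corrected the electronic energies. The scale is gas-phase electronic energy, from the minimum at the start of the path.

How high is the step? We arrive at a barrier that comes to 50.0 kcal/mol. The blind guess of 44.0 kcal/mol for the barrier turned out 6.0 kcal/mol too low. For the step as a whole, the computation finds an 11.6 kcal/mol reaction energy from the first minimum to the last, where the products lie together as one complex. The path was traced from one starting conformer.

What does the transition state look like? GFN2-xTB supplied the bond orders, of Wiberg's kind. The three bonds that form or break show a bond order of 0.32 for O8-H4 at the saddle, a bond order of 0.25 for C5-O9 and a bond order of 0.49 for C4-H4. Around them we read a bond order of 1.40 for C7-O8, a bond order of 1.51 for O9-C7 and a bond order of 1.35 for C4-C5.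

Now the distances. For O8-H4 we have O8-H4 at 1.35 Å at the saddle, set beside O8-H4 of length 0.97 Å at the product end. Next on the board comes a C5-O9 distance of 1.46 Å at the reactant end of the path, with C5-O9 of length 2.10 Å in the transition state. The guess of 2.15 Å for C5-O9 ended up 0.05 Å too long. The remaining pair is a C4-H4 distance of 1.09 Å at the reactant end and a C4-H4 distance of 1.28 Å at the saddle. The guess of 1.25 Å for C4-H4 lay 0.03 Å too short. The electronic energies hold no zero-point energy, while a hydrogen moves in this step.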